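The bonds to be made and broken stand in the drawn reaction `CC(C)[N:7]=[N+:3]=[N-:2].C1[CH:4]=[CH:9]1>>CC(C)[N:7]1[N:3]=[N:2][C@@H:9]2C[C@H:4]12`. Two bonds form, N7-C4 and N2-C9. None breaks outright: N7-N3 and C4-C9 each drop to a single bond, and N3-N2 is drawn double on both sides. The left side holds two molecules. The azide `CC(C)[N:7]=[N+:3]=[N-:2]` is a chain of three nitrogens: N7 carries the isopropyl group, N3 in the middle bears the formal plus charge, and N2 at the end bears the formal minus charge. The cyclopropene `[CH:9]1=[CH:4]C1` is a three-membered ring of C4, C9 and a methylene carbon, with C4 and C9 joined by the double bond and each carrying one hydrogen. These two alkene carbons are equivalent as drawn, so the pairing of N7 with C4 and N2 with C9 leaves no second regioisomer to consider. In the product, N7 has three single bonds: to the isopropyl carbon, to N3 and to C4. N3 keeps its double bond to N2 and has no formal charge there. N2 carries the new bond to C9 and likewise has no formal charge. C4 and C9 stay bonded to each other and to the methylene carbon, so the three-membered ring remains. The product `CC(C)[N:7]1[N:3]=[N:2][C@@H:9]2C[C@@H:4]21` is bicyclic: a five-membered ring of N7, N3, N2, C9 and C4 shares the C4-C9 edge with the three-membered ring, and the isopropyl group stays on N7.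

Energies are electronic, at B3LYP-D3(BJ)/def2-SVP; the barrier is counted from the complex of the two partners; each number in a solvent rests on single points at the gas-phase geometries and is set against the gas phase; 0.5 kcal/mol or less counts as about the same. The saddle point has a ring of five reacting atoms: N7, N3, N2, C9 and C4. The calculation gives this step a barrier of 12.6 kcal/mol in the gas phase. The conductor-like model raises the barrier by 0.6 kcal/mol in acetonitrile and raises it by 0.4 kcal/mol in toluene: the second counts as about the same as in the gas phase. SMD raises the barrier by 0.4 kcal/mol in acetonitrile and raises it by 0.1 kcal/mol in toluene: both count as about the same as in the gas phase. For each solvent the two continuum models, the conductor-like one and SMD, give barriers within 0.5 kcal/mol of each other. Charges are IAO charges. The labelled atoms are, as drawn, the three nitrogens N7, N3 and N2 of the azide and the two alkene carbons C4 and C9 of the cyclopropene; at them N7-C4 and N2-C9 form, N7-N3 and C4-C9 drop to a single bond, and N3-N2 stands double in both drawings. The labelled atoms bear 0.21 e less charge, whatever its sign, at the transition state than at the reactant end of the path. In every 100 steps computed alike whose labelled atoms bear over 0.10 e less charge, signs aside, at the transition state, acetonitrile in the conductor-like model lowers the barrier in 31, raises it in 32 and leaves it about the same in 37: this step belongs to the 32 with the higher barrier; in SMD acetonitrile leaves this step's barrier about the same.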